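`C[C:3](=[O:1])[C:5](O)(O)[CH:9]=O`

The bonds change inside a ring of four atoms at the saddle point: O1, C3, C5 and C9. Here is how that ring comes about from the drawn structures. The starting material `C[C:3](=[O:1])[C:5](O)(O)[CH:9]=O` carries a methyl ketone, C3 with its oxygen O1, next to a carbon C5 that bears two hydroxyl groups and a formyl group, C9. In the product `C[C:3]([O:1][CH:9]=O)=[C:5](O)O` the formyl carbon sits on the former ketone oxygen as a formate ester. Reading one structure against the other, C9-O1 forms and C5-C9 breaks. C5-C3 rises to a double bond, and C3-O1 drops to a single bond. In plain words, the formyl group is handed from carbon to the neighbouring oxygen, and what remains is an enol ester whose far carbon still holds both hydroxyl groups.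

For someone who makes molecules, two questions are open. How high is the barrier for such a shift of a formyl group through a ring of this size? And how much does the answer depend on the level of theory chosen for the energy?

A convention comes before any energy: energies are given in electronic energy at B3LYP-D3(BJ)/def2-SVP in the gas phase, unless something else is named, and a barrier is counted from the minimum at the reactant end of the path. The saddle point and the minima on both sides were optimised at that level, and every other level is a single point on those geometries. For the shift itself the calculation finds a barrier of 45.6 kcal/mol in electronic energy above the minimum at the reactant end of the path at B3LYP-D3(BJ)/def2-SVP in the gas phase. Between the two ends of the path lies a reaction energy of 0.9 kcal/mol in electronic energy between the minima at the two ends of the path at B3LYP-D3(BJ)/def2-SVP in the gas phase.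

What happens when the dispersion term is left out? That variant yields a barrier of 45.0 kcal/mol in electronic energy above the minimum at the reactant end of the path at B3LYP/def2-SVP//B3LYP-D3(BJ)/def2-SVP in the gas phase, and at B3LYP-D3(BJ)/def2-SVP, in electronic energy, the D3(BJ) dispersion term moves the barrier, counted from the minimum at the reactant end of the path, by 0.6 kcal/mol, which counts as about the same.

Next come the two levels with the other basis set. The first of them has a barrier of 49.2 kcal/mol in electronic energy above the minimum at the reactant end of the path at M06-2X/def2-TZVP//B3LYP-D3(BJ)/def2-SVP in the gas phase; going from B3LYP-D3(BJ)/def2-SVP to M06-2X/def2-TZVP//B3LYP-D3(BJ)/def2-SVP, in electronic energy in the gas phase, raises the barrier, counted from the minimum at the reactant end of the path, by 3.6 kcal/mol. Its value for the balance of the step is a reaction energy of 0.8 kcal/mol in electronic energy between the minima at the two ends of the path at M06-2X/def2-TZVP//B3LYP-D3(BJ)/def2-SVP in the gas phase.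

The remaining level returns a barrier of 48.8 kcal/mol in electronic energy above the minimum at the reactant end of the path at ωB97M-V/def2-TZVP//B3LYP-D3(BJ)/def2-SVP in the gas phase, along with a reaction energy of 3.3 kcal/mol in electronic energy between the minima at the two ends of the path at ωB97M-V/def2-TZVP//B3LYP-D3(BJ)/def2-SVP in the gas phase. As for the shift, going from B3LYP-D3(BJ)/def2-SVP to ωB97M-V/def2-TZVP//B3LYP-D3(BJ)/def2-SVP, in electronic energy in the gas phase, raises the barrier, counted from the minimum at the reactant end of the path, by 3.2 kcal/mol.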